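In `CC(C)C[C:4]#[CH:1].C1CO[BH:3]O1>>CC(C)C[C:4](=[CH2:1])[B:3]1OCCO1`, the alkyne `[CH:1]#[C:4]CC(C)C` reacts at C1 and C4: the terminal carbon C1 bears one hydrogen, and C4 bears an isobutyl group through its methylene carbon. That methylene carbon is joined to a methine carbon with two methyl groups. The second molecule, `[BH:3]1OCCO1`, is a five-membered ring of one boron atom, two oxygens and two methylene carbons. Its boron, B3, bears H3 and the two ring oxygens and has no other substituent. The step drawn here, read from left to right, is a hydroboration of an alkyne by a free monomeric borane, boron and hydrogen adding to one side over four centres. The drawing places boron on the internal carbon, the one with the isobutyl group, and the hydrogen from boron on the terminal carbon. The bond C4-B3 forms, the bond C1-H3 forms, and the bond B3-H3 breaks. The link C4-C1 is drawn triple in the alkyne and double in the product. What is new in `[CH2:1]=[C:4](CC(C)C)[B:3]1OCCO1` is a terminal methylene carbon, C1, with two hydrogens, and a carbon C4 that bears both the isobutyl group and the boron ring.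
B3LYP-D3(BJ)/def2-SVP for energies, geometries and harmonic frequencies alike, ideal gases at 298.15 K and 1 atm each; in this class two molecules meet at the saddle point, and barriers count from the separated molecules. The Gibbs free energy of activation is the electronic barrier plus the changes in zero-point energy and thermal enthalpy, plus the entropy term, which is minus the temperature times the change in entropy. This step's barrier goes from 30.9 kcal/mol in electronic energy to 42.8 kcal/mol in free energy: by +11.9 kcal/mol. +12.4 kcal/mol is the entropy term by itself: where two molecules moved and turned freely, one unit does so at the saddle point, and the rest has become vibration. Among 126 steps of this class the correction runs from +11.2 kcal/mol to +14.2 kcal/mol in four cases of five, with +12.8 kcal/mol as its median; the step told here lies inside that range. The class's lesson for a further step: electronic barrier plus 12.8 kcal/mol for the barrier in free energy; a margin of 1.6 kcal/mol covered at least four in five counted steps. Applied here the rule yields 43.7 kcal/mol, the calculation 42.8 kcal/mol; that leaves 0.9 kcal/mol, which is inside the margin.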